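In `COC(=O)[C:1](C)=[N+:4]=[N-:2]`, C1 carries a methyl group and an ester group, and it is joined to N4, which is joined to the terminal N2. As drawn, N4 bears a formal positive charge and N2 a formal negative one. In `C[C:8]#[C:3]C(F)(F)F`, C3 and C8 share a triple bond; C3 bears the trifluoromethyl group and C8 bears a methyl group. The step as drawn is `COC(=O)[C:1](C)=[N+:4]=[N-:2].C[C:8]#[C:3]C(F)(F)F>>COC(=O)[C@:1]1(C)[N:4]=[N:2][C:8](C)=[C:3]1C(F)(F)F`.

As drawn, from left to right, this step is a 1,3-dipolar cycloaddition of a diazo compound to an alkyne.

Which bonds must change? Two bonds form, C1-C3 and N2-C8, and they close a ring of five atoms: C1, N4, N2, C8 and C3. C1-N4 drops to a single bond, and C3-C8 is drawn as a double bond in the product.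

How high is the saddle point between these two ends? Unless something else is named, an energy here is an electronic energy at ωB97M-V/def2-TZVP on geometries from B3LYP-D3(BJ)/def2-SVP in the gas phase and a barrier is counted from the separated molecules. The saddle point of this step has a 15.2 kcal/mol barrier at ωB97M-V/def2-TZVP//B3LYP-D3(BJ)/def2-SVP in the gas phase, in electronic energy, above the separated molecules.

What does zero-point energy do to that number? With it included, the step shows a 16.1 kcal/mol barrier at ωB97M-V/def2-TZVP//B3LYP-D3(BJ)/def2-SVP in the gas phase, in electronic energy with zero-point energy, above the separated molecules.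

And the enthalpy? Here the step shows a 15.6 kcal/mol barrier at ωB97M-V/def2-TZVP//B3LYP-D3(BJ)/def2-SVP in the gas phase, in enthalpy, above the separated molecules.

What happens in free energy? The same saddle point carries a 29.4 kcal/mol barrier at ωB97M-V/def2-TZVP//B3LYP-D3(BJ)/def2-SVP in the gas phase, in free energy (harmonic, 1 atm), above the separated molecules.

Does the handling of the soft vibrations matter? The treatment of low modes after Grimme places the entropy of each vibration between that of a harmonic oscillator and that of a free rotor, the softer the vibration, the closer to the rotor, while zero-point energy and enthalpy stay harmonic. In this treatment the step comes out with a 30.0 kcal/mol barrier at ωB97M-V/def2-TZVP//B3LYP-D3(BJ)/def2-SVP in the gas phase, in free energy (low modes after Grimme, 1 atm), above the separated molecules.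

What does a change of standard state do? The harmonic treatment now gives a 27.5 kcal/mol barrier at ωB97M-V/def2-TZVP//B3LYP-D3(BJ)/def2-SVP in the gas phase, in free energy (harmonic, 1 M), above the separated molecules. With the low modes after Grimme, the calculation arrives at a 28.1 kcal/mol barrier at ωB97M-V/def2-TZVP//B3LYP-D3(BJ)/def2-SVP in the gas phase, in free energy (low modes after Grimme, 1 M), above the separated molecules.

Does the electronic barrier stay put when the method changes and the atoms stay where they are? Keeping the structures of the saddle point and of the minima on both sides as B3LYP-D3(BJ)/def2-SVP gave them, the barrier in electronic energy above the separated molecules in the gas phase is 10.5 kcal/mol at B3LYP-D3(BJ)/def2-SVP, 18.4 kcal/mol at B3LYP/6-31G(d), 15.5 kcal/mol at B3LYP-D3(BJ)/def2-TZVP, 14.8 kcal/mol at PBE0-D3(BJ)/def2-TZVP and 15.2 kcal/mol at ωB97M-V/def2-TZVP.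

What of a continuum around the molecules? The barrier, counted from the separated molecules, rises by 1.5 kcal/mol on the way from the gas phase into a conductor-like polarizable continuum model of acetonitrile, at B3LYP-D3(BJ)/def2-SVP, in electronic energy. Next, the barrier, counted from the separated molecules, moves by 0.9 kcal/mol on the way from the gas phase into a conductor-like polarizable continuum model of toluene, at B3LYP-D3(BJ)/def2-SVP, in electronic energy: the two values count as about the same.

Where does the step lead, once the ring is closed? The path has a -41.5 kcal/mol reaction energy at B3LYP-D3(BJ)/def2-SVP in the gas phase, in electronic energy, between the minima at the two ends of the path. The step shows a -47.4 kcal/mol reaction energy at ωB97M-V/def2-TZVP//B3LYP-D3(BJ)/def2-SVP in the gas phase, in electronic energy, between the minima at the two ends of the path.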